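The forecaster had before it the drawn structures, the list of bonds that change, the level and the medium, and none of the computed numbers. The reactant `C[C-:7]1[C@H](N)[N@@H+:9](C)[C@@H:4]1N` is a ring of four atoms in which C7 carries a formal negative charge and N9 a formal positive one. C4 is a ring member bonded to both, and it carries an amino group outside the ring. In the product `C/[C:7](C(N)[NH:9]C)=[CH:4]/N` the ring is open. N9-C4 breaks, C7-C4 rises to a double bond, and both formal charges are gone. N9 remains attached to the other ring carbon as a neutral amine nitrogen with its methyl group.

The forecaster reasoned that the small ring and the positive charge on nitrogen should leave the carbon-nitrogen bond weakened before anything happens. It reasoned that the carbanion next to the carbon bearing the leaving group would have its electron pair well placed to push the amine out. The forecaster argued that charge separation should be costly in the gas phase, so that cancelling both charges would release much energy. The amino group on the new double bond was expected to help through conjugation. From all this the forecaster concluded that the barrier should be small. It also expected an early transition state, with the breaking bond stretched only part of the distance toward full cleavage.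

Before any number, a word on conventions: the level is B3LYP-D3/TZVP in the gas phase and the energies are given in electronic energy, unless something else is named; a barrier is counted from the reactant as the data set optimised it on its own. Bond orders and charges are ours, at B3LYP-D3(BJ)/def2-SVP on the geometries of the RGD1 data set; the energies are that set's own, at B3LYP-D3/TZVP; the set assigned the saddle point to this reaction with a trained classifier, and it reports no path followed from it at a DFT level. For the electronic description, the bond orders are of Wiberg's kind, in the IAO basis and the charges are IAO charges, at B3LYP-D3(BJ)/def2-SVP on the data set's geometries.

At the saddle point the calculation gives N9-C4 at 2.58 Å at the transition state, with an N9-C4 bond order of 0.07. On the extent of cleavage in that one picture: N9-C4 has made 92% of its change in bond order. The neighbouring carbon-carbon bond shows a C7-C4 bond order of 1.15. The charges on the two atoms that separate are 0.21 e on C4 and -0.41 e on N9.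

The energies come next. The calculation gives a barrier in electronic energy at B3LYP-D3/TZVP in the gas phase (above the reactant as the data set optimised it on its own) that comes to 1.8 kcal/mol. For the whole step it gives a -58.2 kcal/mol reaction energy in electronic energy at B3LYP-D3/TZVP in the gas phase (between the molecules of the two sides, each as the data set optimised it on its own). For the back reaction, ring closure of the open-chain product, it gives a 60.0 kcal/mol reverse barrier in electronic energy at B3LYP-D3/TZVP in the gas phase (above the product as the data set optimised it on its own).

The verdicts can then be taken item by item. On the height of the barrier: the blind forecast of 8.0 kcal/mol for the barrier in electronic energy at B3LYP-D3/TZVP in the gas phase (above the reactant as the data set optimised it on its own) was 6.2 kcal/mol too high. On the position of the transition state: the blind forecast that the transition state would be early does not hold: the transition state is late. On the length of the breaking bond: the blind forecast of 2.05 Å for N9-C4 at the transition state was 0.53 Å too short.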